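Let us begin at the reactant end of the path and read what is drawn: `C=C[C:5]#[N+:2][O-:1].C1CC1[C:8]#[CH:9]>>C=C[c:5]1[n:2][o:1][c:8](C2CC2)[cH:9]1`. The step drawn here, read from left to right, is a 1,3-dipolar cycloaddition of a nitrile oxide to an alkyne. Take the left-hand molecule first, `C=C[C:5]#[N+:2][O-:1]`. You can follow its chain atom by atom: a vinyl group on C5, a triple bond from C5 to N2, and a single bond from N2 to O1. N2 carries the positive charge and O1 the negative one. Now the partner, `[CH:9]#[C:8]C1CC1`. Its triple bond joins C8 and C9; C8 bears a ring of three carbons, and C9 bears a hydrogen.

What do you see on the right of the arrow? A ring of five atoms: O1, N2, C5, C9 and C8, with the vinyl group still on C5 and the three-membered ring still on C8. Which bonds are new? Count them with me: two bonds form, C5-C9 and O1-C8. Read that pairing closely: C8, with its three-membered ring, stands next to O1, and C9, with its hydrogen, stands next to C5. The bonds C5-N2, N2-O1 and C9-C8 all stand inside the new ring. Two things stay open as you walk along the path: where the transition state lies, and how the two new bonds share out their change.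

Some terms for the walk. Energies are given in electronic energy at B3LYP-D3(BJ)/def2-SVP in the gas phase and a barrier is counted from the complex of the two partners, unless something else is named. For the bonds, the bond orders are of Wiberg's kind, in the IAO basis and the charges are IAO charges.

Where does the transition state lie? The transition state comes at 20% of the stretch of the path in which the bonds change. Look at C5-C9 and O1-C8 at that spot. Once 20% of the stretch of the path in which the bonds change lies behind, the electronic energy at B3LYP-D3(BJ)/def2-SVP in the gas phase has come to 16.9 kcal/mol above the complex of the two partners; C5-C9 measures 2.21 Å (bond order 0.27), O1-C8 measures 2.46 Å (0.16). How high is that saddle point? The calculation gives a barrier of 16.9 kcal/mol at B3LYP-D3(BJ)/def2-SVP in the gas phase, in electronic energy, above the complex of the two partners. Beside it stands a barrier of 20.1 kcal/mol at ωB97M-V/def2-TZVP//B3LYP-D3(BJ)/def2-SVP in the gas phase, in electronic energy, above the complex of the two partners. How far have the two forming bonds come there? The two forming bonds have made 18% of their change in bond order at the transition state, on average: by that measure (under 40% early, over 60% late) it is early; where it lies on the way, in per cent of the stretch, is another measure.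

Do C5-C9 and O1-C8 change together or one after the other? Along the path C5-C9 changes before O1-C8. C5-C9 is half changed at 39% of the stretch of the path in which the bonds change, and O1-C8 is half changed at 60% of that stretch. Along the path the bonds change in one stage.

Turn once more to C5-C9 and O1-C8, at the close of the stretch. Once 99% of the stretch of the path in which the bonds change lies behind, the electronic energy at B3LYP-D3(BJ)/def2-SVP in the gas phase has come to 62.9 kcal/mol below the complex of the two partners; C5-C9 measures 1.46 Å (bond order 1.18), O1-C8 measures 1.46 Å (1.04). From the point at 99% of that stretch the energy has 11.9 kcal/mol yet to fall to the minimum at the product end of the path. The step as drawn has a reaction energy of -74.8 kcal/mol at B3LYP-D3(BJ)/def2-SVP in the gas phase, in electronic energy, between the minima at the two ends of the path.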